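On seeing `N(=C\c1ccncc1)/Nc1c2c(c(-c3cc(ccc3)OC)[nH]n2)[n:1]cn1.O=C([CH2:9][Cl:2])NC>>c1c(-c2c3[n+:1]([CH2:9]C(NC)=O)cnc(c3n[nH]2)N/N=C/c2ccncc2)cc(cc1)OC.[Cl-:2]`, the forecaster thought that two neutral partners would become a cation and an anion. The step is an SN2 attack on an alkyl halide by the ring nitrogen of a pyridine-type ring. The ring bearing N1 is a six-membered ring with two nitrogens, fused to a five-membered ring that carries the methoxyphenyl group. N1 forms a new bond to C9, the methylene carbon that stands next to the amide carbonyl, and C9-Cl2 breaks. In the product N1 bears a formal positive charge and Cl2 is chloride.

The forecaster reasoned that nothing around the two partners would ease the growing separation of charge. It reasoned that this separation would be the main source of the barrier. The forecaster pictured a transition state with the chloride well detached and the new bond fairly advanced. The neighbouring amide carbonyl was expected to help the transition state, and the forecaster thought that the amide hydrogen might lean toward the departing chloride. The large conjugated ring system should spread the developing positive charge, and the hydrazone nitrogen should offset the weak basicity of the attacking nitrogen. The forecaster judged that a pyrimidine nitrogen would be a poorer nucleophile than a pyridine nitrogen. It reasoned that the methoxyphenyl group near N1 would hinder the collinear approach. The forecaster inferred one value for the barrier from these opposing factors. It expected the carbon-chlorine bond to be stretched beyond its normal length, and it expected the forming nitrogen-carbon bond to be longer than its final value.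

Behind both energies and geometries stands a neural network potential, OrbMol v2. The scale is gas-phase electronic energy, from the complex of the two partners, save where noted. For the step as drawn, the computation yields a barrier of 27.8 kcal/mol. The blind forecast of 27.0 kcal/mol for the barrier ended up 0.8 kcal/mol too low. The path began from a single initial conformer.

Wiberg bond orders and charges were taken from GFN2-xTB. The transition state shows a bond order of 0.38 for N1-C9 at the saddle and a bond order of 0.47 for C9-Cl2. The substrate has given up charge at the transition state, while the chloroacetamide has taken up charge at the saddle point.

Next comes the breaking bond, with C9-Cl2 measuring 1.79 Å at the reactant end of the path. The optimised transition state has C9-Cl2 at 2.33 Å in the transition state. The guess of 2.35 Å for C9-Cl2 lay 0.02 Å too long. The new bond of the product shows an N1-C9 length of 1.46 Å at the product end of the path. The saddle point has an N1-C9 separation of 1.97 Å in the transition state. The forecast of 1.97 Å for N1-C9 proved right to the printed digit. The potential imitates ωB97M-V with def2-TZVPD.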